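How high is the barrier when this copper hydride hands its hydrogen to the alkene? Here is the step as drawn, a copper hydride alkene complex going over to a copper alkyl: `[CuH:1]<-1(<-[CH2:3]=[CH:4]1[C@@H](C1C(C=C(OC)C(=O)C=1)=O)c1ccccc1)<-[C]1N(CCN1c1c(cc(cc1C)C)C)c1c(C)cc(cc1C)C>>[Cu:1](<-[C]1N(c2c(cc(C)cc2C)C)CCN1c1c(C)cc(C)cc1C)[CH2:3][CH2:4][C@@H](C1C(C=C(C(C=1)=O)OC)=O)c1ccccc1`. What happens here is the shift of a hydride from copper to the inner carbon of a bound alkene. Start with what sits on the metal. In the starting complex Cu1 carries a dimesityl imidazolidinylidene carbene. That ligand stays on the metal through the step, unchanged in the drawing. Beside it, Cu1 carries the hydride H1 and holds the alkene C3-C4 side-on. C3 is the end carbon of that alkene, with two hydrogens of its own. C4, the inner carbon, is bonded to a stereocentre, and that carbon bears a phenyl group and a six-membered ring with two ketones and a methoxy group. Neither group takes part in the drawn change. By the drawing, C4-H1 forms, and Cu1-H1 and Cu1-C4 break. In the product as drawn, Cu1 sits on the end carbon C3, and C4 carries the former H1. This is one step of the cycle, from a complex treated as already formed. The drawing leaves a few matters open. Which carbon of the alkene takes the hydride? The drawing set the direction of addition, the calculation did not find it, and the direction with Cu1 on C4 is not covered here. Does the hydride go for the alkene ahead of the ring ketones? Whether the hydride would take another group of the molecule first was not examined. What spin state does the complex have? The complex was treated as a singlet at all three points. The structures and energies come from OrbMol v2, which is a neural network potential; it was trained to reproduce ωB97M-V/def2-TZVPD, and a small network, taught at that level on copper hydride insertions that leave copper on the inner carbon and on like steps at other metals, but on none that leave copper on the end carbon, corrected both geometries and energies. Now the shape, metal side first. Cu1-H1 runs from 1.57 Å in the reactant form to 1.62 Å at the saddle point. Cu1-C4 passes from 2.03 Å in the reactant form to 2.04 Å at the saddle. In the reactant form C4-C3 is 1.38 Å, at the saddle point 1.44 Å. C4-H1 is 1.58 Å in the transition state. Bond lengths at the end are left out, as too few were checked. What remains is the energy. The measure is gas-phase electronic energy, from the starting minimum. The step takes a climb of 15.3 kcal/mol to the saddle point. The barrier rests on one starting conformer. Counted from the start, the final form is 17.0 kcal/mol lower. The product form faces an activation barrier of 32.3 kcal/mol for the way back. One caution for anyone reading these energies: electronic energies hold no zero-point energy, while a hydrogen moves in this step.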